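`C/[N+:2]([CH2-:6])=[CH:4]/c1ccc([N+](=O)[O-])cc1.FC(F)[C:7]#[CH:1]`

What does the barrier do when the 4-nitrophenyl group on C4 in this cycloaddition is replaced by an isopropyl group?

Let us begin with what the drawing shows. The reaction of the 4-nitrophenyl member is `C/[N+:2]([CH2-:6])=[CH:4]/c1ccc([N+](=O)[O-])cc1.FC(F)[C:7]#[CH:1]>>C[N:2]1[CH2:6][C:7](C(F)F)=[CH:1][C@H:4]1c1ccc([N+](=O)[O-])cc1`, and the isopropyl member starts from `[CH2-:6]/[N+:2](C)=[CH:4]\C(C)C` with the same alkyne, `[CH:1]#[C:7]C(F)F`. In the ylide, N2 carries a positive formal charge, C6 carries a negative one, and N2 is double-bonded to C4. In the alkyne, C7 bears the difluoromethyl group and C1 bears a hydrogen. C4-C1 and C6-C7 are the two bonds that must form, and N2, C6, C7, C1 and C4 end up in a five-membered ring. The group that differs sits directly on C4, an atom that gains a new bond.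

From these structures the forecaster reasoned that the difluoromethyl group would make the alkyne somewhat electron-poor. It reasoned that the filled orbital of the ylide would reach into the empty orbital of the alkyne. An isopropyl group should leave the negative charge on the two ends of the ylide and keep that filled orbital high. The 4-nitrophenyl group should spread the charge into the ring and on to the nitro group, and that should lower the filled orbital. The forecaster expected C4 to pyramidalize in the transition state, and it expected part of the conjugation to the ring to be lost at an extra energy cost. The forecaster concluded that the isopropyl member would have the lower barrier, and it guessed a size for the gap.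

What follows is electronic energy at ωB97M-V/def2-TZVP on geometries from B3LYP-D3(BJ)/def2-SVP in the gas phase, with each barrier counted from the separated molecules, wherever nothing else is named. On the order of the two barriers, the blind forecast that the isopropyl member would have the lower barrier holds: the barrier in electronic energy above the separated molecules at ωB97M-V/def2-TZVP//B3LYP-D3(BJ)/def2-SVP in the gas phase for the 4-nitrophenyl member, -1.6 kcal/mol, is higher than that for the isopropyl member, -4.8 kcal/mol. The blind forecast of 4.0 kcal/mol for the gap by which the isopropyl member would lie below the other, both barriers taken in electronic energy above the separated molecules at ωB97M-V/def2-TZVP//B3LYP-D3(BJ)/def2-SVP in the gas phase, came out 0.8 kcal/mol too large, which counts as a hit. Set side by side, the barrier in electronic energy above the separated molecules at ωB97M-V/def2-TZVP//B3LYP-D3(BJ)/def2-SVP in the gas phase of the 4-nitrophenyl member lies 3.2 kcal/mol above that of the isopropyl member.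

Now we can open each transition state and read its bonds. By bond order is meant the Wiberg bond order in the IAO basis, at B3LYP-D3(BJ)/def2-SVP. The group differs at C4. The bond to look at next is C4-C1. C4-C1 stands at 19% of its change in bond order at the transition state of the 4-nitrophenyl member, and C4-C1 stands at 14% of its change in bond order at the transition state of the isopropyl member. Now for the partner bond at the other end of the ylide, C6-C7: the share of its change in bond order that C6-C7 has made at the transition state of the 4-nitrophenyl member, 20%, is larger than that at the transition state of the isopropyl member, 13%. The mean share of their change in bond order that the two forming bonds have made at the transition state of the 4-nitrophenyl member, 19%, is larger than that at the transition state of the isopropyl member, 13%.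

Within each member, the two bonds can be compared directly. At the transition state of the isopropyl member, C4-C1 and C6-C7 are about equally far along, and at the transition state of the 4-nitrophenyl member, C6-C7 and C4-C1 are about equally far along. How evenly do they change? The synchronicity at the transition state of the isopropyl member, 0.97, and that at the transition state of the 4-nitrophenyl member, 0.97, are about the same. And where on the path do the saddle points sit? The transition state is early in both members.

The step ends in the two ring products, `CN1CC(C(F)F)=C[C@H]1c1ccc([N+](=O)[O-])cc1` and `CC(C)[C@@H]1C=C(C(F)F)CN1C`, and the reaction energy in electronic energy between the separate, relaxed molecules of the two sides at ωB97M-V/def2-TZVP//B3LYP-D3(BJ)/def2-SVP in the gas phase for the 4-nitrophenyl member, -88.9 kcal/mol, is higher than that for the isopropyl member, -93.6 kcal/mol. One pair of barriers remains, and you can set it beside the earlier pair yourself: the barrier in electronic energy above the separated molecules at B3LYP-D3(BJ)/def2-SVP in the gas phase for the 4-nitrophenyl member, -3.2 kcal/mol, is higher than that for the isopropyl member, -7.6 kcal/mol.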